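Which groups sit on or next to the reacting atoms in `[CH2:8]=[S+:9][O-:1].CC(C)(C)C(=O)[CH:3]=[CH2:5]>>CC(C)(C)C(=O)[C@H:3]1[CH2:8][S:9][O:1][CH2:5]1`? In the alkene, C3 carries a carbonyl group that bears a tert-butyl group, and C3 is double-bonded to C5, a methylene end. In the other molecule, C8 is a methylene end double-bonded to S9, and S9 also bears O1. S9 has the formal positive charge and O1 the formal negative charge. The step drawn here, read from left to right, is a 1,3-dipolar cycloaddition of a sulfine (a thiocarbonyl oxide) to an alkene.

Which atoms join? Two bonds form: C8-C3 links the carbon of the sulfine to the alkene carbon that bears the carbonyl group, and O1-C5 links the sulfine oxygen to the methylene end of the alkene. C8-S9 drops to a single bond, and C3-C5 drops to a single bond.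

What stands at the end? The product `CC(C)(C)C(=O)[C@@H:3]1[CH2:5][O:1][S:9][CH2:8]1` is a saturated ring of five atoms with sulfur and oxygen bonded to each other, and it carries no formal charges. C3, a new stereocentre, is drawn with one configuration.

The barriers told here are electronic energies, all at B3LYP-D3(BJ)/def2-SVP; the geometries are those optimised in the gas phase, and a solvent model enters by single-point energies on them; barriers are heights above the separated molecules. For this step the calculation gives a barrier of 4.6 kcal/mol in the gas phase and of 6.6 kcal/mol in a conductor-like polarizable continuum model of acetonitrile; that makes a shift of +2.0 kcal/mol. Among the steps counted for the class, 492 in all, this change of medium moves the barrier by +2.5 kcal/mol in the median; +1.2 kcal/mol to +3.6 kcal/mol covers eight of ten steps; this step, itself counted, lies within that span. Where a further step of this class comes in, the class's rule gives that step's barrier in the conductor-like model of acetonitrile as the one in the gas phase plus 2.5 kcal/mol; the margin that goes with the estimate is 1.3 kcal/mol (so far does the span reach from its median); that margin is on the change of medium alone; at 1.3 kcal/mol the margin is over half of the median's 2.5 kcal/mol: the rule says which way the barrier shifts rather than how far. With this step's own numbers the rule reads 4.6 kcal/mol plus 2.5 kcal/mol, or 7.1 kcal/mol, while the conductor-like model of acetonitrile gives 6.6 kcal/mol, a distance of 0.5 kcal/mol, inside the margin; had nothing been added, 2.0 kcal/mol would lie between the two. The def2-SVP basis is too small for the bonds of oxidised sulfur. With the geometries unchanged, a better level, ωB97M-V/def2-TZVP, gives this step a gas-phase barrier of 15.7 kcal/mol.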